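Question: for the cycloaddition `C[N:1](C)/[CH:10]=[CH:5]/[CH:8]=[CH2:3].N#C/[CH:7]=[CH:2]\C#N>>C[N:1](C)[C@@H:10]1[CH:5]=[CH:8][CH2:3][C@@H:7](C#N)[C@H:2]1C#N`, state which bonds change and how high the barrier is at each level that was applied to the same optimised structures.

Answer: Two bonds have to be made. C3-C7 forms between the methylene end of the diene `[CH2:3]=[CH:8]/[CH:5]=[CH:10]/[N:1](C)C` and one alkene carbon of `N#C/[CH:7]=[CH:2]\C#N`. C10-C2 forms between the carbon that carries the dimethylamino group and the other alkene carbon. Within the diene, C3-C8 drops to a single bond, C5-C10 drops to a single bond, and C8-C5 rises to a double bond. In the dinitrile, C7-C2 drops to a single bond. No bond breaks outright. The product `C[N:1](C)[C@@H:10]1[CH:5]=[CH:8][CH2:3][C@@H:7](C#N)[C@H:2]1C#N` is a cyclohexene with the amino group and the two cyano groups on three neighbouring ring carbons. At the saddle point, C3, C8, C5, C10, C2 and C7 form a ring of six atoms. N1 lies outside this ring, and the arrangement is exo.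

How high is the saddle point above the two separate molecules, and what energy does ring closure release? On the convention, what follows is electronic energy at B3LYP-D3(BJ)/def2-SVP in the gas phase wherever nothing else is named, with each barrier counted from the separated molecules. The optimisation yields a barrier of 3.6 kcal/mol in electronic energy above the separated molecules at B3LYP-D3(BJ)/def2-SVP in the gas phase. For the whole step it yields a reaction energy of -35.8 kcal/mol in electronic energy between the separate, relaxed molecules of the two sides at B3LYP-D3(BJ)/def2-SVP in the gas phase.

What part of this barrier belongs to the dispersion term? In the calculation, at B3LYP-D3(BJ)/def2-SVP, in electronic energy, the D3(BJ) dispersion term lowers the barrier, counted from the separated molecules, by 10.3 kcal/mol. The single point with that term left out has a barrier of 13.8 kcal/mol in electronic energy above the separated molecules at B3LYP/def2-SVP//B3LYP-D3(BJ)/def2-SVP in the gas phase. Next in the list of levels comes the other basis set, where going from B3LYP-D3(BJ)/def2-SVP to B3LYP/6-31G(d)//B3LYP-D3(BJ)/def2-SVP, in electronic energy in the gas phase, raises the barrier, counted from the separated molecules, by 9.6 kcal/mol (this shift includes the effect of dropping the dispersion correction). The result there is a barrier of 13.2 kcal/mol in electronic energy above the separated molecules at B3LYP/6-31G(d)//B3LYP-D3(BJ)/def2-SVP in the gas phase.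

What do the two remaining levels say of the same saddle point? For one of them, going from B3LYP-D3(BJ)/def2-SVP to ωB97X-D/def2-SVP//B3LYP-D3(BJ)/def2-SVP, in electronic energy in the gas phase, raises the barrier, counted from the separated molecules, by 2.6 kcal/mol. Its reaction energy appears as a reaction energy of -45.2 kcal/mol in electronic energy between the separate, relaxed molecules of the two sides at ωB97X-D/def2-SVP//B3LYP-D3(BJ)/def2-SVP in the gas phase. For the other, going from B3LYP-D3(BJ)/def2-SVP to M06-2X/def2-TZVP//B3LYP-D3(BJ)/def2-SVP, in electronic energy in the gas phase, raises the barrier, counted from the separated molecules, by 5.1 kcal/mol. The single point there has a barrier of 8.7 kcal/mol in electronic energy above the separated molecules at M06-2X/def2-TZVP//B3LYP-D3(BJ)/def2-SVP in the gas phase.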